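Note to self, groups first: `COC[C@:3]1(C)[C:1](=O)[CH:6]=[C:9]1C>>COC/[C:3](C)=[C:9](/C)[CH:6]=[C:1]=O`. C3 is a stereocentre with four carbon neighbours: a methyl group, a methoxymethyl group, the carbonyl carbon C1 and the alkene carbon C9. C1 carries the carbonyl oxygen and sits between C3 and C6. C6 bears one hydrogen and no other group. C9 carries a methyl group and is double-bonded to C6. These four carbons close a ring of four atoms, running C1, C6, C9, C3 and back to C1, so the left side is a cyclobutenone with its carbonyl carbon directly on the quaternary carbon. The ether oxygen of the methoxymethyl group stands two bonds from C3, and its bonds stay as they are across the arrow.

Now the right side. The ring is gone, and C1 and C3 share no bond. C1 carries two double bonds, one to oxygen and one to C6: a ketene. C6 is joined to C9 by a single bond, and C9 is double-bonded to C3, so the right side is a vinylketene, an open chain running C3, C9, C6, C1 and on to the oxygen. Counting double bonds gives two on the left and three on the right, and the ring single bond between the carbonyl carbon and the quaternary carbon pays for the new one. The stereocentre at C3 is gone as well. In its place the drawing fixes a double-bond geometry, with the methoxymethyl group trans to the methyl group on C9.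

Each number in a solvent rests on single points at the gas-phase geometries, in electronic energy at B3LYP-D3(BJ)/def2-SVP, and is set against the gas phase; the barrier is counted from the minimum at the reactant end of the path; up to 0.5 kcal/mol counts as about the same. The calculation finds a barrier of 24.5 kcal/mol in the gas phase for this ring opening. The two ends of this path are the cyclobutenone and the vinylketene as drawn. For acetonitrile, the conductor-like model raises the barrier by 1.8 kcal/mol; SMD raises it by 2.1 kcal/mol. For toluene, the conductor-like model raises the barrier by 1.0 kcal/mol; SMD raises it by 1.2 kcal/mol. Acetonitrile leaves the barrier 0.8 kcal/mol above where toluene leaves it, both in the conductor-like model. Every substituent stays on its carbon in the drawn product: both methyl groups, the methoxymethyl group and the hydrogen on C6. Charges are IAO charges. The labelled atoms are the carbonyl carbon C1, the ring carbon C6 with its hydrogen, the methyl-bearing alkene carbon C9 and the quaternary carbon C3, and at them C1-C3 breaks, C1-C6 rises to a double bond, C9-C3 rises to a double bond and C6-C9 drops to a single bond. The labelled atoms bear 0.13 e more charge, whatever its sign, at the transition state than at the reactant end of the path. In every 100 steps computed alike whose labelled atoms bear over 0.10 e more charge, signs aside, at the transition state, acetonitrile in the conductor-like model lowers the barrier in 64, raises it in 16 and leaves it about the same in 20: this step belongs to the 16 with the higher barrier; in SMD acetonitrile raises this step's barrier.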